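Before trusting any barrier for this step, ask what the drawing itself says. In `C=C(N)[N:1](O)[CH2:8][CH2:4]C` the nitrogen N1 carries a hydroxyl group, an amino-substituted vinyl group and a propyl chain. C8 is the chain carbon bonded to N1; it holds the hydrogen H8 and is joined to the methylene carbon C4, which carries the terminal methyl group.

The products are `[H]/[C-:8]=[N+:1](\O)C(=C)N` and `C[CH3:4]`. To get there, C8-C4 breaks and C8-H8 breaks, while C4-H8 forms, so ethane leaves with a hydrogen taken from the very carbon it was attached to. C8 is left with one hydrogen and a formal negative charge, next to a formally positive N1. At the saddle point the reacting atoms C8, C4 and H8 form a ring of three atoms.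

How high is the climb for such a step, and what does it end on? An energy means nothing until its convention is fixed: barriers are counted from the minimum at the reactant end of the path; unless something else is named they are given in electronic energy, in the gas phase, at B3LYP-D3(BJ)/def2-SVP. The calculation gives a 73.7 kcal/mol barrier in electronic energy above the minimum at the reactant end of the path at B3LYP-D3(BJ)/def2-SVP in the gas phase. For the products it gives a reaction energy of 44.5 kcal/mol in electronic energy between the minima at the two ends of the path at B3LYP-D3(BJ)/def2-SVP in the gas phase.

How much of that number belongs to the dispersion term? With the term removed, the calculation gives a 73.1 kcal/mol barrier in electronic energy above the minimum at the reactant end of the path at B3LYP/def2-SVP//B3LYP-D3(BJ)/def2-SVP in the gas phase. As for the difference, at B3LYP-D3(BJ)/def2-SVP, in electronic energy, the D3(BJ) dispersion term moves the barrier, counted from the minimum at the reactant end of the path, by 0.6 kcal/mol, which counts as about the same. The far end of the path then comes out as a reaction energy of 43.5 kcal/mol in electronic energy between the minima at the two ends of the path at B3LYP/def2-SVP//B3LYP-D3(BJ)/def2-SVP in the gas phase.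

What does another functional with another basis set make of the same structures? The calculation gives an 80.1 kcal/mol barrier in electronic energy above the minimum at the reactant end of the path at M06-2X/def2-TZVP//B3LYP-D3(BJ)/def2-SVP in the gas phase, and alongside it a reaction energy of 46.4 kcal/mol in electronic energy between the minima at the two ends of the path at M06-2X/def2-TZVP//B3LYP-D3(BJ)/def2-SVP in the gas phase. Set against the level of the geometry, going from B3LYP-D3(BJ)/def2-SVP to M06-2X/def2-TZVP//B3LYP-D3(BJ)/def2-SVP, in electronic energy in the gas phase, raises the barrier, counted from the minimum at the reactant end of the path, by 6.4 kcal/mol.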